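`N#CC[N:7]=[N+:3]=[N-:8].c1cc([C:4]#[CH:9])ccn1`

Two bonds have to be made, N7-C4 and N8-C9, in the reaction `N#CC[N:7]=[N+:3]=[N-:8].c1cc([C:4]#[CH:9])ccn1>>N#CC[n:7]1[n:3][n:8][cH:9][c:4]1-c1ccncc1`. As drawn, no bond has to break outright. Let us read the partners off the board. In the azide `N#CC[N:7]=[N+:3]=[N-:8]`, N7 carries the cyanomethyl group, N3 is the central nitrogen with the positive formal charge, and N8 is the terminal nitrogen with the negative formal charge. In the alkyne `c1cc([C:4]#[CH:9])ccn1`, C4 carries the pyridine ring, and C9 is the terminal carbon with its hydrogen. The chain N7, N3, N8 stays connected in that order, and C9 and C4 close the ring across its two ends. We draw the result as `N#CC[n:7]1[n:3][n:8][cH:9][c:4]1-c1ccncc1`, which holds a five-membered ring. The cyanomethyl group and the pyridine ring now stand on neighbouring ring atoms, and the cyano group and the pyridine ring themselves come through the drawing unchanged. The formal charges on N3 and N8 are gone on the right-hand side. We also keep our eyes on C4-C9, drawn as a triple bond in the alkyne, and on N3-N8, drawn as a double bond in the azide.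

As drawn, from left to right, this step is a 1,3-dipolar cycloaddition of an azide to an alkyne.

Let us fix our terms. The setting, unless another is named: electronic energy, B3LYP-D3(BJ)/def2-SVP, the gas phase, with a barrier measured from the complex of the two partners. Bond orders are Wiberg bond orders in the IAO basis and charges are IAO charges. Along the path the bonds change in one stage.

What lengths and bond orders do N7-C4 and N8-C9 carry on the climb? At 25% of the stretch of the path in which the bonds change, the electronic energy at B3LYP-D3(BJ)/def2-SVP in the gas phase is 18.7 kcal/mol above the complex of the two partners, with N7-C4 at 2.28 Å (bond order 0.20), N8-C9 at 2.16 Å (0.29).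

Where does the transition state lie? The transition state comes at 29% of the stretch of the path in which the bonds change.

How far have the bond changes come there? Judged by how far the bond changes have come at the transition state, 22% on average (under 40% early, over 60% late), the transition state is early; the per cent of the stretch says where it lies on the way, which is another measure.

How high does the transition state stand? The calculation gives a barrier of 18.9 kcal/mol at B3LYP-D3(BJ)/def2-SVP in the gas phase, in electronic energy, above the complex of the two partners. Beside it we write a barrier of 23.0 kcal/mol at ωB97M-V/def2-TZVP//B3LYP-D3(BJ)/def2-SVP in the gas phase, in electronic energy, above the complex of the two partners.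

Where do N7-C4 and N8-C9 stand on the far side of the transition state? At 49% of the stretch of the path in which the bonds change, the electronic energy at B3LYP-D3(BJ)/def2-SVP in the gas phase is 11.4 kcal/mol above the complex of the two partners, with N7-C4 at 2.04 Å (bond order 0.49), N8-C9 at 1.86 Å (0.67).

The point at 49% of that stretch is not the path's end: its energy stands 77.4 kcal/mol above the minimum at the product end of the path. The path as a whole carries a -66.0 kcal/mol reaction energy at B3LYP-D3(BJ)/def2-SVP in the gas phase, in electronic energy, between the minima at the two ends of the path.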